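Which bonds have to be made and broken in `CC(=O)[CH:3]=[N+:4]=[N-:6].COC[C:7](C)=[S:9]>>COC[C@@:7]1(C)[N:6]=[N:4][C@@H:3](C(C)=O)[S:9]1`?

The step drawn here, read from left to right, is a 1,3-dipolar cycloaddition of a diazo compound to a thiocarbonyl group.

Two bonds have to be made: C3-S9, from the carbon end of the diazo chain to the sulfur, and N6-C7, from the terminal nitrogen of that chain to the thiocarbonyl carbon. No bond is drawn as breaking outright, but C3-N4 drops to a single bond, and S9-C7 drops to a single bond. The diazo compound is a chain of C3, N4 and N6, with a formal positive charge on N4 and a formal negative charge on N6. C3 carries one hydrogen and an acetyl group. In the thioketone, C7 carries a methyl group, a methoxymethyl group and a double bond to S9. The product `COC[C@@:7]1(C)[N:6]=[N:4][C@@H:3](C(C)=O)[S:9]1` holds a new five-membered ring made up of C3, N4, N6, C7 and S9. S9 now links C3 and C7 as a ring sulfide, each of those two carbons has four single bonds, and neither nitrogen carries a formal charge.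

The two barriers told here count from the separated molecules; in this class two molecules meet at the saddle point; all at B3LYP-D3(BJ)/def2-SVP in the gas phase, the geometries and harmonic frequencies too. At absolute zero the vibrations still hold energy, the zero-point energy; its change up to the saddle point corrects the electronic barrier. +1.7 kcal/mol: that is the correction of this step, whose barrier is 2.4 kcal/mol in electronic energy and 4.1 kcal/mol with zero-point energy. Over 44 counted steps of the class: a median correction of +1.4 kcal/mol, +1.0 kcal/mol to +1.8 kcal/mol for four in five; this step's correction lies inside that range. An estimate for a further step of the class: its electronic barrier and 1.4 kcal/mol on top, give or take 0.4 kcal/mol; at least four counted steps in five bear that out. Here: 3.8 kcal/mol by the sum, 4.1 kcal/mol by the calculation: 0.3 kcal/mol apart, inside the margin.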